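Start with the drawing. `O=[c:8]1[o:2][n:1][c:5](-[c:6]2c(F)c(F)c(F)c(F)c2F)[o:3]1` is a five-membered ring of C8, O2, N1, C5 and O3. C8 carries a carbonyl oxygen outside the ring and is bonded to both ring oxygens, O2 and O3. C5 sits between N1 and O3, and it carries a pentafluorophenyl group through C6, with five fluorines on that aryl ring. N1 is bonded to O2, which gives the ring a nitrogen-oxygen bond. C6 and N1 are not bonded in the reactant, but both are attached to C5, so the aryl group has one atom to hop across.

The products are `O=[C:8]=[O:2]` and `[O:3]=[C:5]=[N:1][c:6]1c(F)c(F)c(F)c(F)c1F`. C8, O2 and the carbonyl oxygen leave as carbon dioxide. N1, C5 and O3 stay on the aryl group as the isocyanate. To get there, C6-N1 forms. C6-C5, N1-O2 and C8-O3 break. C5-O3 rises to a double bond, and so does O2-C8.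

From the structures alone, the forecaster reasoned that N1-O2 would be the weakest link in the ring and would set the process in motion. The forecaster expected N1-O2 to change earlier than C8-O3, with C8-O3 following closely as the ring opened. The forecaster argued that an aryl ring carrying five fluorines would migrate reluctantly and would wait until ring opening had unmasked the nitrogen. The forecaster concluded that the path would run in two stages through one saddle point, with ring opening and then the aryl shift. The forecaster judged that the transition state would be central, with the two ring bonds partly stretched and the migrating bond little disturbed. The forecaster assumed that the aryl group would give the nitrogen little help, and that should push the barrier toward the upper part of the range it thought likely.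

Now for the path itself, from the ring to the two products. What follows is electronic energy at B3LYP-D3(BJ)/def2-SVP in the gas phase wherever nothing else is named, with each barrier counted from the minimum at the reactant end of the path. The charges are IAO charges and the bond orders are of Wiberg's kind, in the IAO basis. The first thing a chemist wants to know is where the top of the climb lies. The transition state comes at 36% of the stretch of the path in which the bonds change. What do the four bonds that make or break look like up there? 36% into the stretch of the path in which the bonds change, the electronic energy at B3LYP-D3(BJ)/def2-SVP in the gas phase stands at 37.5 kcal/mol above the minimum at the reactant end of the path; C6-N1 is 2.14 Å long (bond order 0.16), C6-C5 is 1.52 Å long (0.85), N1-O2 is 1.88 Å long (0.40), C8-O3 is 2.17 Å long (0.17).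

That top is what the step costs. As the price of getting over it, the calculation gives a 37.5 kcal/mol barrier in electronic energy above the minimum at the reactant end of the path at B3LYP-D3(BJ)/def2-SVP in the gas phase. Beside it stands a 40.4 kcal/mol barrier in electronic energy above the minimum at the reactant end of the path at ωB97M-V/def2-TZVP//B3LYP-D3(BJ)/def2-SVP in the gas phase. The blind forecast of 33.0 kcal/mol for the barrier in electronic energy above the minimum at the reactant end of the path at B3LYP-D3(BJ)/def2-SVP in the gas phase lies 4.5 kcal/mol under the calculated value. The blind forecast that the transition state would be central holds: judged by how far the bond changes have come, the transition state is central.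

Next comes the sequence. Do the bonds change together or one after the other? Along the path C8-O3 changes before C6-N1, and along the path N1-O2 changes before C6-C5. A handy marker for each bond is the point where it has gone through the middle of its change. C8-O3 reaches half of its change at 18% of the stretch of the path in which the bonds change, and N1-O2 reaches half of its change at 32% of that stretch. On the aryl side, C6-N1 reaches half of its change at 60% of that stretch, and C6-C5 reaches half of its change at 64% of that stretch. As for the two ring bonds, the blind forecast that N1-O2 would change before C8-O3 along the path has the numbers leaning against it: they put C8-O3 ahead, though not by enough on every measure for a firm call. The shape of the whole path comes next: the forecast that the path would run in two stages does not hold: the path has a single stage.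

The last place to look is the far end of the stretch, with the same four bonds in view. 99% into the stretch of the path in which the bonds change, the electronic energy at B3LYP-D3(BJ)/def2-SVP in the gas phase stands at 18.5 kcal/mol below the minimum at the reactant end of the path; C6-N1 is 1.43 Å long (bond order 0.95), C6-C5 is 2.03 Å long (0.08), N1-O2 is 2.70 Å long (0.00), C8-O3 is 2.60 Å long (0.01).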